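`C[S@@:1]([CH2:9][CH3:7])=[N:4]S(=O)(=O)c1ccc(Br)cc1`

The sulfur atom S1 carries an ethyl group through its methylene carbon C9, and the methyl carbon of that group, C7, bears H7 among its three hydrogens. S1 is double-bonded to N4, and N4 carries an arylsulfonyl group whose ring has a bromine para to the sulfonyl sulfur. The step as drawn is `C[S@@:1]([CH2:9][CH3:7])=[N:4]S(=O)(=O)c1ccc(Br)cc1>>[CH2:7]=[CH2:9].C[S:1][NH:4]S(=O)(=O)c1ccc(Br)cc1`. As drawn, from left to right, this step is a syn elimination of a sulfilimine over five centres, the nitrogen taking the beta hydrogen, giving an alkene and a sulfenamide.

The left side holds one molecule and the right side two, and all three are drawn neutral. One of the two products is ethene, made up of C7, C9 and their hydrogens. The other is the sulfenamide, which holds S1, N4, H7 and the bromoarylsulfonyl group. H7-N4 forms and gives the sulfenamide its N-H bond. Two bonds are gone from the product side: H7-C7 breaks, which takes the hydrogen from the beta carbon, and C9-S1 breaks, which parts the two-carbon unit from sulfur. C7-C9, a single bond in the sulfilimine, rises to a double bond in ethene. C7 has three hydrogens on the left and two on the right. The sulfur-nitrogen bond is drawn double in the sulfilimine and single in the sulfenamide. S1 is drawn as a stereocentre in the sulfilimine, and the sulfur of the sulfenamide carries no such mark.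

Each reaction energy is the difference between the separate, relaxed molecules of the two sides: what the product side has, less what the reactant side has; energies, geometries and harmonic frequencies alike come from B3LYP-D3(BJ)/def2-SVP, gas phase; the class is one in which one molecule becomes two. For this step the calculation gives a reaction energy of 0.8 kcal/mol in electronic energy and of -2.1 kcal/mol with zero-point energy: its correction is -2.9 kcal/mol. Zero-point energy is what vibrations hold even at absolute zero; one molecule ends as two, so some vibrations have turned into free motion, and the product side holds less zero-point energy. For the 8,144 computed steps of whatever class in which one molecule becomes two, the largest with 24 non-hydrogen atoms, the corrections centre on a median of -3.8 kcal/mol, with four in five between -5.0 kcal/mol and -2.4 kcal/mol; where no class is known, take 3.8 kcal/mol off the electronic reaction energy and keep a margin of 1.4 kcal/mol. Counting this class alone, 39 steps give a median correction of -2.9 kcal/mol, four in five between -3.1 kcal/mol and -2.3 kcal/mol; this step lies inside that range. On a further step of the class the estimate of the reaction energy with zero-point energy is its electronic reaction energy less 2.9 kcal/mol, give or take 0.6 kcal/mol, as far as that range reaches from the median; what the margin covers is the correction's spread, not the error of a reaction energy. On this step the coarser rule gives -3.0 kcal/mol against -2.1 kcal/mol computed: 0.9 kcal/mol apart, inside the coarser rule's margin of 1.4 kcal/mol. With the class's median, 0.8 kcal/mol less 2.9 kcal/mol, the estimate for this step, -2.1 kcal/mol, meets the computed value to the tenth; the nearer estimate is the class's. Oxidised sulfur needs a larger basis than def2-SVP. B3LYP-D3(BJ)/def2-SVP puts this step's electronic reaction energy too low: on the same geometries ωB97M-V/def2-TZVP gives +6.9 kcal/mol. With zero-point energy that makes +4.0 kcal/mol, which is uphill, not downhill.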